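`C[c:2]1[n:11][n:4][cH:9][n:7][n:6]1.CC[C:5](C)=[CH2:8]`

Which bonds have to be made and which broken between C2, C9, C5 and C8 in `C[c:2]1[n:11][n:4][cH:9][n:7][n:6]1.CC[C:5](C)=[CH2:8]>>CC[C@@:5]1(C)[C@@H:9]2[N:4]=[N:11][C@@:2](C)([N:6]=[N:7]2)[CH2:8]1`?

As drawn, from left to right, this step is a Diels-Alder reaction of an azine with an alkene.

No bond breaks outright in this step. C2-C8 forms, and C9-C5 forms. The carbon-carbon double bond of the alkene gives up its double character: C8-C5 drops to a single bond. The remaining changes lie inside the azine ring. C2-N6, C2-N11, N7-C9 and N4-C9 each drop to a single bond, while N6-N7 and N11-N4 each rise to a double bond. That settles the bond count: two new bonds, and seven bonds that change order.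

What are the two molecules that enter? The azine `C[c:2]1[n:11][n:4][cH:9][n:7][n:6]1` is a six-membered ring of four nitrogen atoms and two carbon atoms, with one methyl group as its sole carbon substituent. Going round it from C2, the atoms run N11, N4, C9, N7, N6 and back to C2. Each ring carbon therefore has two nitrogen neighbours, and the nitrogen atoms stand in two bonded pairs. The alkene `C=C(C)CC` is an open chain of five carbon atoms in all, counting its branch.

What does each reacting atom carry? On the azine, C2 bears the methyl group and C9 bears a hydrogen atom. On the alkene, C5 bears a methyl group and an ethyl group, and C8 is a methylene end with two hydrogen atoms. The labels pair these atoms in a definite way: the methyl-bearing C2 joins the methylene end C8, and the hydrogen-bearing C9 joins C5, the carbon with the methyl and ethyl groups.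

What stands at the end of the step? The product `CC[C@:5]1(C)[CH2:8][C@:2]2(C)[N:6]=[N:7][C@H:9]1[N:4]=[N:11]2` keeps all four nitrogen atoms. It is a bridged bicycle with C2 and C9 as its bridgeheads, and three bridges of two atoms each link them: N11 and N4, N6 and N7, C8 and C5. C5 now carries four carbon neighbours, and C2 carries two carbon and two nitrogen neighbours.

How far along the path from the complex to this product does the saddle point lie, and where does that place the step among its like?

At B3LYP-D3(BJ)/def2-SVP in the gas phase: electronic energies, counted from the complex of the two partners; a bond's progress is the share made of its change in Wiberg bond order between the path's two ends. The barrier comes to 16.1 kcal/mol, the reaction energy to -14.2 kcal/mol. The saddle point has C2-C8 at 2.09 Å (bond order 0.41) and C9-C5 at 2.20 Å (bond order 0.33). 40%: so far, on the mean, the two forming bonds have come at the saddle point; over 210 steps of the class, computed alike, the median is 42%, and the middle eight tenths run from 39% to 44%: this step lies at the lower edge of that span, within a point of its end. Of these steps the half with a reaction energy of -7.0 kcal/mol or under has its saddle points at a median of 41%, the other half at 43%: in this class the bonds have come less far at the saddle points of the more downhill steps; this step is of the more downhill half. Beside two other classes computed alike, from the most downhill on, each with its median reaction energy and the median of how far the bonds have come at its saddle points: a 1,3-dipolar cycloaddition of a nitrile oxide to an alkyne, 118 steps: -76.2 kcal/mol, 18%; a 1,3-dipolar cycloaddition of a sulfine (a thiocarbonyl oxide) to an alkene, 299 steps: -30.6 kcal/mol, 37%; this step's class, 210 steps: -7.0 kcal/mol, 42%. Eight of ten or more of the steps of this step's class keep within 3 points of its median; allow for as much on a next step of the class; less far the more downhill that next step is. For steps of this kind the more reliable ωB97M-V/def2-TZVP puts the reaction energy about 6 kcal/mol lower than B3LYP-D3(BJ)/def2-SVP does, which would make it about -20 kcal/mol for this step. At ωB97M-V/def2-TZVP the median reaction energy for this step's class would be about -13 kcal/mol in place of -7.0 kcal/mol. At ωB97M-V/def2-TZVP the median reaction energy for the 1,3-dipolar cycloaddition of a sulfine to an alkene would be about -27 kcal/mol in place of -30.6 kcal/mol.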